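In `CO[c:9]1o[cH:8][cH:6][cH:4]1.Clc1ccccc1[CH:3]=[O:2]>>CO[C@@:9]12O[C@@H:8]([CH:6]=[CH:4]1)[O:2][C@@H:3]2c1ccccc1Cl`, C9 bears the methoxy group and is bonded to the ring oxygen of the five-membered ring. C8, the other carbon on that oxygen, bears a hydrogen, and C4 and C6 complete the ring between them. C3 is the aldehyde carbon, double-bonded to O2, and it bears a benzene ring with a chlorine on the neighbouring ring carbon. Two bonds form, C9-C3 and C8-O2, and the ring oxygen ends as a bridge between C9 and C8. As drawn, C3-O2 drops to a single bond, C9-C4 and C6-C8 drop to single bonds, and C4-C6 rises to a double bond. At the transition state the reacting atoms form a ring of six atoms, and the approach is exo.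

As drawn, from left to right, this step is a hetero-Diels-Alder reaction of a diene with a heterodienophile.

From the structures, the forecaster reasoned that the chlorine should make the aldehyde more electrophilic and lower its empty orbital. It reasoned that this would bring the barrier below that of a plain benzaldehyde. The forecaster expected the methoxy group to raise the filled orbitals of the diene. The forecaster argued that the reaction would cost the furan its ring stabilization and sacrifice the carbonyl double bond. It reasoned that the two new single bonds should offset this, along with the two oxygens on each of C9 and C8. The forecaster concluded that the product should end below the separated molecules.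

From here on, unless the sentence names something else, read every energy as electronic energy at ωB97M-V/def2-TZVP on geometries from B3LYP-D3(BJ)/def2-SVP in the gas phase and every barrier as measured from the separated molecules. The saddle point stands at a barrier that comes to 23.8 kcal/mol above the separated molecules, in electronic energy at ωB97M-V/def2-TZVP//B3LYP-D3(BJ)/def2-SVP in the gas phase. For the height of this saddle point, the blind forecast of 21.0 kcal/mol for the barrier in electronic energy above the separated molecules at ωB97M-V/def2-TZVP//B3LYP-D3(BJ)/def2-SVP in the gas phase proved 2.8 kcal/mol too low.

The sequence of energy kinds continues with a barrier that comes to 24.8 kcal/mol above the separated molecules, in electronic energy with zero-point energy at ωB97M-V/def2-TZVP//B3LYP-D3(BJ)/def2-SVP in the gas phase. Enthalpy brings a barrier that comes to 24.2 kcal/mol above the separated molecules, in enthalpy at ωB97M-V/def2-TZVP//B3LYP-D3(BJ)/def2-SVP in the gas phase. The free energy then comes out as a barrier that comes to 38.8 kcal/mol above the separated molecules, in free energy (harmonic, 1 atm) at ωB97M-V/def2-TZVP//B3LYP-D3(BJ)/def2-SVP in the gas phase. Going from electronic energy to free energy (harmonic, 1 atm) at B3LYP-D3(BJ)/def2-SVP in the gas phase raises the barrier, counted from the separated molecules, by 15.0 kcal/mol. The treatment of the low modes leads to a barrier that comes to 39.4 kcal/mol above the separated molecules, in free energy (low modes after Grimme, 1 atm) at ωB97M-V/def2-TZVP//B3LYP-D3(BJ)/def2-SVP in the gas phase.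

For dissolved molecules, the standard state of a free energy is the fixed reference concentration, unit molarity, at which every species is counted. On that footing the calculation arrives at a barrier that comes to 36.9 kcal/mol above the separated molecules, in free energy (harmonic, 1 M) at ωB97M-V/def2-TZVP//B3LYP-D3(BJ)/def2-SVP in the gas phase and at a barrier that comes to 37.5 kcal/mol above the separated molecules, in free energy (low modes after Grimme, 1 M) at ωB97M-V/def2-TZVP//B3LYP-D3(BJ)/def2-SVP in the gas phase.

A second zero gives a barrier that comes to 29.3 kcal/mol above the complex of the two partners, in electronic energy at ωB97M-V/def2-TZVP//B3LYP-D3(BJ)/def2-SVP in the gas phase. A free-energy count from there yields a barrier that comes to 32.7 kcal/mol above the complex of the two partners, in free energy (harmonic, 1 atm) at ωB97M-V/def2-TZVP//B3LYP-D3(BJ)/def2-SVP in the gas phase. Counted from the complex of the two partners the barrier in electronic energy at B3LYP-D3(BJ)/def2-SVP in the gas phase is 8.4 kcal/mol higher than counted from the separated molecules. The depth of the complex is no sharp number here: in a double-zeta basis close partners borrow each other's basis functions, and that lowers both the complex and the transition state by a few kcal/mol against the separated molecules.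

The path ends with a 14.7 kcal/mol reaction energy between the minima at the two ends of the path, in electronic energy at B3LYP-D3(BJ)/def2-SVP in the gas phase. The same two minima show a 6.6 kcal/mol reaction energy between the minima at the two ends of the path, in electronic energy at ωB97M-V/def2-TZVP//B3LYP-D3(BJ)/def2-SVP in the gas phase. The separated species show a -0.7 kcal/mol reaction energy between the separate, relaxed molecules of the two sides, in electronic energy at ωB97M-V/def2-TZVP//B3LYP-D3(BJ)/def2-SVP in the gas phase. The blind forecast of -7.0 kcal/mol for the reaction energy in electronic energy between the separate, relaxed molecules of the two sides at ωB97M-V/def2-TZVP//B3LYP-D3(BJ)/def2-SVP in the gas phase proved 6.3 kcal/mol too low.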